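`C/[N:2]=[CH:1]/[CH:8]=[CH:7]\[O:5][C:3](=O)c1ccccc1Cl>>C[N:2](/[CH:1]=[CH:8]\[CH:7]=[O:5])[C:3](=O)c1ccccc1Cl`

`C[Si](C)(C)C[C:3](=O)[O:5]/[CH:7]=[CH:8]\[CH:1]=[N:2]\C>>C[Si](C)(C)C[C:3](=O)[N:2](C)/[CH:1]=[CH:8]\[CH:7]=[O:5]`

Read from left to right, both reactions drawn here are of one class: each is a 1,5-shift of an acyl group from oxygen to nitrogen.

In the 2-chlorophenyl member and the (trimethylsilyl)methyl member alike, the reacting skeleton is one and the same. Each reactant is an open chain running N2, C1, C8, C7, O5, with a methyl group on the imine nitrogen N2 and one hydrogen on each of the carbons C1, C8 and C7. N2 is doubly bonded to C1, and C8 to C7. The oxygen O5 at the other end of the chain carries an acyl group through its carbonyl carbon C3, and each reactant is at once an imine and an enol ester. In both reactions the bond N2-C3 forms and the bond O5-C3 breaks. Along the chain, N2-C1 drops to a single bond, C1-C8 rises to a double bond, C8-C7 drops to a single bond and C7-O5 rises to a double bond.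

The one group that differs stands directly on C3, the atom at which the forming bond and the breaking bond meet. In the 2-chlorophenyl member, C3 bears a benzene ring through one ring carbon, and chlorine is bonded to the ring carbon next to that point of attachment. In the (trimethylsilyl)methyl member, C3 bears a methylene carbon, and that carbon carries a silicon atom with three methyl groups. Each product is an amide whose nitrogen N2 bears the methyl group, the acyl group and C1, and its chain C1, C8, C7 ends in an aldehyde.

A barrier means, for both members, the height above the reactant at its lowest located minimum; each structure is the one optimised at B3LYP-D3(BJ)/def2-SVP, whatever the level of its energy; all barriers here are electronic energies in the gas phase; which barrier is the lower is said only for gaps over 1.0 kcal/mol. At B3LYP-D3(BJ)/def2-SVP the calculation gives 9.2 kcal/mol for the 2-chlorophenyl member and 13.7 kcal/mol for the (trimethylsilyl)methyl member: the two lie 4.5 kcal/mol apart, and the 2-chlorophenyl member has the lower barrier. At ωB97M-V/def2-TZVP one finds a barrier of 11.1 kcal/mol for the 2-chlorophenyl member and of 16.7 kcal/mol for the (trimethylsilyl)methyl member; the 2-chlorophenyl member's is the lower by 5.6 kcal/mol. Going from B3LYP-D3(BJ)/def2-SVP to ωB97M-V/def2-TZVP, the barrier of the 2-chlorophenyl member moves by +1.9 kcal/mol, that of the (trimethylsilyl)methyl member by +3.0 kcal/mol: the gap (the (trimethylsilyl)methyl member's barrier less the 2-chlorophenyl member's) goes from +4.5 kcal/mol to +5.6 kcal/mol and so moves by 1.1 kcal/mol. Taking the counted pairs of the class together, 171 pairs of 150 reactions, a single barrier moves by a median of 2.8 kcal/mol, the gap of a pair by a median of 0.5 kcal/mol, signs left aside; eight of ten gaps keep within 1.2 kcal/mol; of the 104 pairs whose gap is called at B3LYP-D3(BJ)/def2-SVP, the order is kept at ωB97M-V/def2-TZVP by 94, turned round by none and too close to call for 10; this pair is one of those counted. For a further pair of this class, the gap at ωB97M-V/def2-TZVP is usually found within 1.2 kcal/mol of the gap at B3LYP-D3(BJ)/def2-SVP; the barriers themselves move at least twice as far: 2.8 kcal/mol in the median against 0.5 kcal/mol; what is counted is how the change of level carries through a pair, not the error of either level. This pair's gap moves by 1.1 kcal/mol, within the 1.2 kcal/mol that eight of ten keep; the order of the two holds, with the 2-chlorophenyl member the lower at B3LYP-D3(BJ)/def2-SVP as at ωB97M-V/def2-TZVP.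

How often such an estimate holds was counted on some computed cases of the class; for further cases it may hold less often.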